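`COC(=O)C[N+:4](=[CH2:8])[O-:6].COC(OC)[C:7]#[CH:1]`

What happens along the path when this nitrone meets this alkyne?

The bonds to be made are C8-C1 and O6-C7, in the step drawn here: `COC(=O)C[N+:4](=[CH2:8])[O-:6].COC(OC)[C:7]#[CH:1]>>COC(=O)C[N:4]1[CH2:8][CH:1]=[C:7](C(OC)OC)[O:6]1`. The step drawn here, read from left to right, is a 1,3-dipolar cycloaddition of a nitrone to an alkyne.

Read the left side with care. The nitrone `COC(=O)C[N+:4](=[CH2:8])[O-:6]` has a methylene end, C8, double-bonded to N4. N4 carries a formal positive charge, and O6, bonded to N4, carries a formal negative charge. N4 also holds a methylene carbon that leads on to the ester group. The alkyne `COC(OC)[C:7]#[CH:1]` has a terminal carbon, C1, bearing one hydrogen and triple-bonded to C7, and C7 holds a carbon with two methoxy groups.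

Now the right side. The product `COC(=O)C[N:4]1[CH2:8][CH:1]=[C:7](C(OC)OC)[O:6]1` has lost both formal charges, and N4, C8, C1, C7 and O6 stand in a ring of five atoms. C8-N4 drops to a single bond. C1-C7 is a triple bond on the left and a double bond on the right. O6 is bonded to N4 on both sides of the arrow. The ester group and the two methoxy groups take no part in the drawn changes.

To walk along the path, we need a convention for the numbers. The setting, unless another is named: electronic energy, B3LYP-D3(BJ)/def2-SVP, the gas phase, with a barrier measured from the complex of the two partners. Bond orders are Wiberg bond orders in the IAO basis.

Where do C8 and C1, and O6 and C7, stand in the stretch where the bonds change? At 26% of the stretch of the path in which the bonds change, the electronic energy at B3LYP-D3(BJ)/def2-SVP in the gas phase is 12.1 kcal/mol above the complex of the two partners, with C8-C1 at 2.40 Å (bond order 0.16), O6-C7 at 2.31 Å (0.14).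

How high is the climb to the transition state? The calculation gives a barrier that comes to 14.5 kcal/mol in electronic energy above the complex of the two partners at B3LYP-D3(BJ)/def2-SVP in the gas phase. Beside it stands a barrier that comes to 16.7 kcal/mol in electronic energy above the complex of the two partners at ωB97M-V/def2-TZVP//B3LYP-D3(BJ)/def2-SVP in the gas phase.

And where on the way does that transition state lie? The transition state lies at 41% of the stretch of the path in which the bonds change.

How far have the two forming bonds come at that point? At the transition state the two forming bonds stand, on average, at 30% of their change in bond order; under 40% counts as early and over 60% as late, so it is early; the per cent of the stretch measures something else, the place on the way. The path runs in one stage.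

How do C8-C1 and O6-C7 stand where the stretch closes? At 100% of the stretch of the path in which the bonds change, the electronic energy at B3LYP-D3(BJ)/def2-SVP in the gas phase is 34.2 kcal/mol below the complex of the two partners, with C8-C1 at 1.54 Å (bond order 0.99), O6-C7 at 1.45 Å (0.97). At 100% of that stretch the path is not yet at its end: the energy there lies 10.1 kcal/mol above the minimum at the product end of the path. For the whole step the calculation finds a reaction energy that comes to -44.3 kcal/mol in electronic energy between the minima at the two ends of the path at B3LYP-D3(BJ)/def2-SVP in the gas phase.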